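Faced with `CC(=O)[CH:6]=[N+:7]=[N-:2].CN(C)[CH:4]=[CH2:9]>>CC(=O)[C@H:6]1[N:7]=[N:2][CH2:9][C@H:4]1N(C)C`, the forecaster thought of a strongly polarized meeting of two molecules. The step drawn here, read from left to right, is a 1,3-dipolar cycloaddition of a diazo compound to an alkene. Partner A is `CC(=O)[CH:6]=[N+:7]=[N-:2]`, which bears N2, C6 and N7, and partner B is `[CH2:9]=[CH:4]N(C)C`, which bears C4 and C9. C6 carries the acetyl group and the nitrogen chain N7 and N2, while C4 carries the dimethylamino group and is double-bonded to C9. The bonds C6-C4 and N2-C9 are the two that form, and a ring of five atoms closes.

The forecaster reasoned that the ketone on C6 would pull electron density away and make N2 a good electrophilic end. It reasoned that the dimethylamino group on C4 would push electron density onto C9. A clear donor meeting a clear acceptor should form the two new bonds out of step. N2-C9 should be the bond driven by the charge transfer and should be well along at the transition state, while C6-C4 should still be long. The forecaster thought the transition state would therefore sit close to the separated molecules, early on the path. The electronic cost should be small, and bringing two molecules into one transition state should cost a good deal of entropy. The forecaster expected a free-energy barrier built from these two terms.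

Each of these claims needs a number. What has to be known to begin with is the spacing of the two new contacts. The optimised structure has a C6-C4 distance of 2.59 Å at the transition state. The forecast of 2.55 Å for C6-C4 was 0.04 Å too short, which counts as a hit. And the other new contact? Across the ring, the saddle point has an N2-C9 distance of 1.58 Å. The forecast of 2.10 Å for N2-C9 was 0.52 Å too long. What are these spacings to be measured against? The closed ring has a C6-C4 distance of 1.57 Å at the product end of the path and an N2-C9 distance of 1.48 Å.

Lengths leave open how much bonding is present at the saddle point. Bond orders are Wiberg bond orders in the IAO basis and charges are IAO charges, at B3LYP-D3(BJ)/def2-SVP. The two new contacts stand at a bond order of 0.11 for C6-C4 at the transition state and a bond order of 0.87 for N2-C9. What of the bonds the two molecules brought with them? Those stand at a bond order of 1.38 for C6-N7, a bond order of 1.12 for C4-C9 and a bond order of 1.70 for N7-N2. Measured as a share of the whole way, C6-C4 has covered 11% of the way to its product bond order, and N2-C9 has covered 87% of the way to its product bond order. The two forming bonds have made 49% of their change in bond order on average. The calculation assigns a synchronicity of 0.23 at the transition state. As for the position along the path, the blind forecast that the transition state would be early does not hold: this is a central transition state.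

How is the charge shared out at that point? On the two sides, partner A has taken up 0.59 e of charge at the transition state, and partner B has given up 0.59 e of charge at the transition state. Atom by atom, the path shows -0.10 e on N2 at the reactant end of the path and then -0.24 e on N2 at the transition state. Beside it stand -0.44 e on C9 at the reactant end of the path and then -0.23 e on C9 at the transition state.

That leaves the energies, and a sceptic asks what they refer to. The level is ωB97M-V/def2-TZVP//B3LYP-D3(BJ)/def2-SVP in the gas phase and the energies are given in free energy (low modes after Grimme, 1 M), unless something else is named; a barrier is counted from the separated molecules. Where do the two sides of the reaction stand relative to each other? The calculation places between them a -7.6 kcal/mol reaction energy in free energy (low modes after Grimme, 1 M) between the separate, relaxed molecules of the two sides at ωB97M-V/def2-TZVP//B3LYP-D3(BJ)/def2-SVP in the gas phase. What does it cost to bend the molecules into the shape of the saddle point, and what comes back? The 39.1 kcal/mol of electronic energy to distort partner A, the 25.0 kcal/mol of electronic energy to distort partner B and the electronic interaction energy of -50.2 kcal/mol between them add up to the barrier of 13.9 kcal/mol in electronic energy above the separated molecules at B3LYP-D3(BJ)/def2-SVP in the gas phase. Last comes the height of the climb itself, where the calculation arrives at a barrier of 33.5 kcal/mol in free energy (low modes after Grimme, 1 M) above the separated molecules at ωB97M-V/def2-TZVP//B3LYP-D3(BJ)/def2-SVP in the gas phase. The blind forecast of 23.5 kcal/mol for the barrier in free energy (low modes after Grimme, 1 M) above the separated molecules at ωB97M-V/def2-TZVP//B3LYP-D3(BJ)/def2-SVP in the gas phase was 10.0 kcal/mol too low.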